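How high is the barrier of the step `N(Cc1ccc(cc1)OC)S(=O)(C[C@@]12C([C:8](=[CH2:5])[C@@H](C1(C)C)CC2)=O)=O.[N:3]([CH2:2])(C)C>>c1(CNS(=O)(C[C@]23C([C@H]([C:8](C2=O)[CH2:5][CH2:2][N:3](C)C)CC3)(C)C)=O)ccc(OC)cc1`, and how long is the forming bond C5-C2 at its transition state?

The forecaster could see the structures, the bonds that change, the level and the medium; it could see no number of the calculation. The substrate is a bridged bicyclic ketone. C5 is its methylene carbon, double-bonded to the ring carbon C8, and C8 is bonded to the carbonyl carbon. The skeleton also carries a gem-dimethyl bridge and a sulfonamide arm with a methoxybenzyl group. The dimethylaminomethyl radical has its unpaired electron on C2, which is bonded to N3. C5-C2 forms in the step, and C5-C8 falls to a single bond. In the product the unpaired electron sits on C8, and a two-carbon chain links C8 to N3.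

What happens here is an attack of a carbon radical at the methylene end of an alkene that bears a carbonyl group.

The forecaster reasoned that the nitrogen lone pair would make the radical strongly nucleophilic. It argued that the ketone would make the alkene electron-poor, and it judged the polar match to be good. The forecaster expected a strongly exothermic step with an early transition state, and it expected the forming C5-C2 bond to be long there. It reasoned that dispersion and weak contacts between the two partners would add to the intrinsic barrier.

A neural network potential named OrbMol v2 supplied both energies and geometries. Here, barriers count from the complex of both partners, in gas-phase electronic energy.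

The computation shows a barrier that comes to 2.7 kcal/mol. The blind guess of 5.0 kcal/mol for the barrier lay 2.3 kcal/mol too high. This step carries a reaction energy that comes to -21.3 kcal/mol from start to end of the path. A single conformer and arrangement of the partners was followed, and a lower one may exist.

Now the geometry. The alkene bond shows C5-C8 of length 1.32 Å at the start of the path, C5-C8 at 1.34 Å in the transition state and C5-C8 at 1.47 Å at the path's end. The bond from the radical carbon to nitrogen appears in the optimised structures with N3-C2 measuring 1.37 Å at the path's reactant end, N3-C2 at 1.36 Å at the transition state and N3-C2 at 1.44 Å in the path's last minimum. For the forming bond, the computed structures have C5-C2 of length 1.56 Å at the product end and C5-C2 at 2.63 Å at the saddle point. The guess of 2.38 Å for C5-C2 lay 0.25 Å too short. The potential mimics ωB97M-V in def2-TZVPD.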